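As drawn, `COC[C:4](C(=O)OC)=[CH2:1]` carries two groups on C4, a methoxymethyl group and a methyl ester group, while C1 is an unsubstituted methylene end. The other molecule, `[CH2:6]=[N+:9]=[N-:3]`, is a chain of three atoms in which C6 bears two hydrogens, N9 stands in the middle with a formal positive charge, and N3 is the terminal atom with a formal negative charge. In the product `COC[C@:4]1(C(=O)OC)[CH2:6][N:9]=[N:3][CH2:1]1` two new bonds appear: C6-C4 forms and N3-C1 forms. C4-C1 drops to a single bond, C6-N9 drops to a single bond, and C4 ends up bonded to four carbon atoms. At the transition state the reacting atoms form a ring of five, with the ester carbonyl group s-trans to the reacting C4-C1 double bond.

From these structures the forecaster reasoned that the ester group would pull the barrier down relative to a plain alkene. It reasoned that the methoxymethyl group should push the barrier back up somewhat, and that the full substitution at C4 should do the same. The forecaster thought that the s-trans arrangement would lie slightly above its partner path. For the reaction energy, the forecaster argued that trading two pi bonds for two sigma bonds in an unstressed ring should release a great deal of energy. It expected the new quaternary carbon to temper that release.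

An energy needs a convention: the level is ωB97M-V/def2-TZVP//B3LYP-D3(BJ)/def2-SVP in the gas phase and the energies are given in electronic energy, unless something else is named; a barrier is counted from the separated molecules. For this saddle point the calculation finds a 13.9 kcal/mol barrier in electronic energy above the separated molecules at ωB97M-V/def2-TZVP//B3LYP-D3(BJ)/def2-SVP in the gas phase. The blind forecast of 13.5 kcal/mol for the barrier in electronic energy above the separated molecules at ωB97M-V/def2-TZVP//B3LYP-D3(BJ)/def2-SVP in the gas phase came out 0.4 kcal/mol too low, which counts as a hit. On the energy balance of the two sides, the blind forecast of -41.0 kcal/mol for the reaction energy in electronic energy between the separate, relaxed molecules of the two sides at ωB97M-V/def2-TZVP//B3LYP-D3(BJ)/def2-SVP in the gas phase came out 2.7 kcal/mol too low.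

The same saddle point can be quoted in other kinds of energy. Zero-point energy is the vibrational energy that a molecule keeps even in its lowest vibrational state. With this term included, going from electronic energy to electronic energy with zero-point energy at B3LYP-D3(BJ)/def2-SVP in the gas phase raises the barrier, counted from the separated molecules, by 2.2 kcal/mol. For the thermal step, going from electronic energy to enthalpy at B3LYP-D3(BJ)/def2-SVP in the gas phase raises the barrier, counted from the separated molecules, by 1.2 kcal/mol. The free energy comes next: going from electronic energy to free energy (harmonic, 1 atm) at B3LYP-D3(BJ)/def2-SVP in the gas phase raises the barrier, counted from the separated molecules, by 14.4 kcal/mol. When the low modes are treated after Grimme, going from electronic energy to free energy (low modes after Grimme, 1 atm) at B3LYP-D3(BJ)/def2-SVP in the gas phase raises the barrier, counted from the separated molecules, by 14.6 kcal/mol. Changing the standard state as well, the computed result is a 26.6 kcal/mol barrier in free energy (low modes after Grimme, 1 M) above the separated molecules at ωB97M-V/def2-TZVP//B3LYP-D3(BJ)/def2-SVP in the gas phase.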